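`CO[C:2]1=[CH:3][CH:6]=[CH:4][C@@H:9]1[SiH3:7]>>CO[C:2]1([SiH3:7])[CH:3]=[CH:6][CH:4]=[CH:9]1`

`c1coc([C:2]2=[CH:3][CH:6]=[CH:4][C@H:9]2[SiH3:7])n1>>c1coc([C:2]2([SiH3:7])[CH:9]=[CH:4][CH:6]=[CH:3]2)n1`

Each of the two reactions drawn here, read from left to right, is a [1,5]-sigmatropic shift of a silyl group around a cyclopentadiene ring.

Same in both reactions: the carbon ring, its atom labels and the silyl group on it. Each reactant has a ring of five carbons with two ring double bonds. These lie at C2-C3 and C6-C4. C9 is the saturated ring carbon: it carries Si7 and a hydrogen, and it is bonded to C2 and C4. In the methoxy member and the oxazol-2-yl member alike, the Si7-C2 bond forms and the Si7-C9 bond breaks. Inside the ring, C2-C3 drops to a single bond, C6-C4 drops to a single bond, C9-C4 rises to a double bond and C3-C6 rises to a double bond. The one group that differs stands on C2. The methoxy member has a methoxy group there, joined through its oxygen. The oxazol-2-yl member has an oxazol-2-yl ring there, joined through the carbon between its oxygen and its nitrogen. C2 is the atom that gains a bond to Si7, and it is next to C9, the atom that loses Si7. Each product has C2 as its saturated ring carbon, bonded to Si7 and to the group of that member, with double bonds at C3-C6 and C9-C4.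

The kind of energy and the level stay the same throughout: electronic energy, at B3LYP-D3(BJ)/def2-SVP; no lower barrier is named where the two lie within 1.0 kcal/mol; a barrier means, for both members, the height above the reactant at its lowest located minimum; one set of geometries, from the gas phase, serves both media.

The methoxy member's barrier stands at 20.9 kcal/mol and the oxazol-2-yl member's at 18.0 kcal/mol in the gas phase, a gap of 2.9 kcal/mol with the oxazol-2-yl member as the lower.

In a conductor-like polarizable continuum model of acetonitrile one finds a barrier of 20.9 kcal/mol for the methoxy member and of 18.3 kcal/mol for the oxazol-2-yl member: the two lie 2.6 kcal/mol apart, and the oxazol-2-yl member has the lower barrier.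

The methoxy member's barrier moves by 0.0 kcal/mol from the gas phase to the conductor-like model of acetonitrile, the oxazol-2-yl member's by +0.3 kcal/mol; taken as the oxazol-2-yl member's barrier less the methoxy member's, the gap is -2.9 kcal/mol in the gas phase and -2.6 kcal/mol in the conductor-like model of acetonitrile, a move of 0.3 kcal/mol.

With 132 pairs of 107 reactions of this class counted, by size, the median move is 0.1 kcal/mol for a barrier and 0.2 kcal/mol for a gap, and eight gaps of ten move by 0.5 kcal/mol or less; the order that is called in the gas phase, in 98 pairs, stands in the conductor-like model of acetonitrile in 95, is turned round in none and is too close to call in 3; this pair is one of those counted.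

For a further pair of this class, the gap in the gas phase stands for the gap in the conductor-like model of acetonitrile, give or take 0.5 kcal/mol in eight cases of ten; a barrier by itself moves by 0.1 kcal/mol in the median, no further than a gap (0.2 kcal/mol); none of these numbers says how accurate the continuum model is.

The gap of this pair moves by 0.3 kcal/mol, which lies within the 0.5 kcal/mol that covers eight cases of ten; the oxazol-2-yl member has the lower barrier in the gas phase and in the conductor-like model of acetonitrile alike: the order holds.

How often such an estimate holds was counted on some computed cases of the class; for further cases it may hold less often.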